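`CO[C:9]([CH:5]=[CH2:2])=[CH2:8].O=C1C=CC(=O)[CH:6]=[C:4]1Br`

Study notes, bromo ring partner `O=C1C=CC(=O)[C:4](Br)=[CH:6]1` with two dienes. As drawn, ring carbon C4 carries the bromine and C6 carries a hydrogen. Two bonds form, C2-C6 and C8-C4, and C6-C4 drops to a single bond. In the diene, C2-C5 and C8-C9 drop to single bonds, and C5-C9 rises to a double bond. The methoxy member uses the diene `[CH2:2]=[CH:5][C:9](=[CH2:8])OC`, and the chloro member uses the diene `[CH2:2]=[CH:5][C:9](=[CH2:8])Cl`. The one change is the group on C9. C9 gains no new bond, but it is bonded to C8, which does. Both transition states are exo, with the reacting atoms in a ring of six.

The forecaster judged the ring partner to be strongly electron-poor. The forecaster reasoned that its reactivity would hang on how electron-rich the diene would be. The forecaster reasoned that a methoxy group on C9 would be a powerful donor and would put extra orbital weight on the C8 terminus bonding to C4. The forecaster thought a chloro group would withdraw inductively and leave the diene neutral at best. The forecaster concluded that the methoxy member would have the lower barrier. It also guessed a size for the gap.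

Energies are given in electronic energy at ωB97M-V/def2-TZVP//B3LYP-D3(BJ)/def2-SVP in the gas phase, unless something else is named, and a barrier is counted from the separated molecules. The blind forecast that the methoxy member would have the lower barrier holds: the barrier in electronic energy above the separated molecules at ωB97M-V/def2-TZVP//B3LYP-D3(BJ)/def2-SVP in the gas phase for the chloro member, 18.0 kcal/mol, is higher than that for the methoxy member, 16.9 kcal/mol. On the size of the gap, the blind forecast of 4.0 kcal/mol for the gap by which the methoxy member would lie below the other, both barriers taken in electronic energy above the separated molecules at ωB97M-V/def2-TZVP//B3LYP-D3(BJ)/def2-SVP in the gas phase, came out 2.9 kcal/mol too large. In the calculation, the barrier in electronic energy above the separated molecules at ωB97M-V/def2-TZVP//B3LYP-D3(BJ)/def2-SVP in the gas phase of the chloro member lies 1.1 kcal/mol above that of the methoxy member.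

On to the transition states. The group on C9 stands beside C8, and C8-C4 is the bond to check now. In the optimised structures, C8-C4 at the transition state of the chloro member, 2.31 Å, is longer than that bond at the transition state of the methoxy member, 2.21 Å. By bond order is meant the Wiberg bond order in the IAO basis, at B3LYP-D3(BJ)/def2-SVP. For that same bond, C8-C4 has made 38% of its change in bond order at the transition state of the methoxy member, and C8-C4 has made 33% of its change in bond order at the transition state of the chloro member.

The other forming bond is C2-C6, at the opposite end of the diene. The share of its change in bond order that C2-C6 has made at the transition state of the methoxy member, 37%, and that at the transition state of the chloro member, 39%, are about the same. Setting each member's two distances side by side, C2-C6 at the transition state of the methoxy member, 2.22 Å, and C8-C4, 2.21 Å, are about the same. C2-C6 at the transition state of the chloro member, 2.19 Å, is shorter than C8-C4, 2.31 Å. For the methoxy member's bond orders, C8-C4 and C2-C6 are about equally far along at the transition state of the methoxy member. As for position on the path, the transition state is early in both members.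

At the far end of the step, the reaction energy in electronic energy between the separate, relaxed molecules of the two sides at ωB97M-V/def2-TZVP//B3LYP-D3(BJ)/def2-SVP in the gas phase for the methoxy member, -47.0 kcal/mol, and that for the chloro member, -46.9 kcal/mol, are about the same.

Does the barrier go along with the C8-C4 distance here?

In this pair the lower barrier in electronic energy above the separated molecules at ωB97M-V/def2-TZVP//B3LYP-D3(BJ)/def2-SVP in the gas phase goes with the shorter C8-C4 distance at the transition state.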